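Before anything is claimed, what do the structures themselves show? The drawn reaction is `O=c1o[c:6](-c2ccccc2)[cH:2][cH:7][cH:8]1.CC(=O)[C:9]#[CH:3]>>CC(=O)[C:9]1=[CH:3][C@@H:8]2C(=O)O[C@@:6]1(c1ccccc1)[CH:2]=[CH:7]2`. C6 carries the phenyl group and the ring oxygen, and C8 stands next to the lactone carbonyl carbon. On the alkyne, C9 carries the acetyl group and C3 carries a hydrogen. Two bonds form, C8-C3 and C6-C9. C2-C6 and C8-C7 drop to single bonds, C9-C3 drops from a triple to a double bond, and C7-C2 gains double-bond character.

The step drawn here, read from left to right, is a Diels-Alder reaction of a 2-pyrone with an alkyne.

What could be reasoned from these drawings alone? The forecaster reasoned that the ring kept the diene locked in a reactive form. It reasoned that delocalization through the ring oxygen and the lactone carbonyl would have to be given up as the new bonds formed. The forecaster argued that the ketone group made the alkyne a strongly electron-poor partner, and it reasoned that this would pull the barrier down. The phenyl group on C6 should add to the cost. The forecaster expected a barrier somewhat above that of a simple activated cycloaddition. The forecaster reasoned that two sigma bonds in place of two pi bonds would make the step clearly downhill. It expected less release than in an ordinary alkyne cycloaddition, since the ring delocalization would be lost and the bicyclic cage would cost energy.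

These are expectations, and a sceptic asks next what kind of number could test them. The terms come first: unless something else is named, an energy here is an electronic energy at ωB97M-V/def2-TZVP on geometries from B3LYP-D3(BJ)/def2-SVP in the gas phase, and a barrier is counted from the separated molecules.

How high, then, is the saddle point? The calculation places it at a barrier of 17.6 kcal/mol in electronic energy above the separated molecules at ωB97M-V/def2-TZVP//B3LYP-D3(BJ)/def2-SVP in the gas phase. The blind forecast of 24.0 kcal/mol for the barrier in electronic energy above the separated molecules at ωB97M-V/def2-TZVP//B3LYP-D3(BJ)/def2-SVP in the gas phase came out 6.4 kcal/mol too high.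

Does that figure depend on the method? Four levels can be compared on identical structures. On the geometries optimised at B3LYP-D3(BJ)/def2-SVP, the saddle point's and those of the minima on both sides, the barrier in electronic energy above the separated molecules in the gas phase comes to 11.1 kcal/mol at B3LYP-D3(BJ)/def2-SVP, 14.6 kcal/mol at B3LYP-D3(BJ)/def2-TZVP, 16.7 kcal/mol at ωB97X-D/6-311+G(d,p) and 17.6 kcal/mol at ωB97M-V/def2-TZVP. How far does each change of level carry the figure from the level of the geometries? In electronic energy in the gas phase, the change from B3LYP-D3(BJ)/def2-SVP to B3LYP-D3(BJ)/def2-TZVP//B3LYP-D3(BJ)/def2-SVP raises the barrier, counted from the separated molecules, by 3.5 kcal/mol, and in electronic energy in the gas phase, the change from B3LYP-D3(BJ)/def2-SVP to ωB97X-D/6-311+G(d,p)//B3LYP-D3(BJ)/def2-SVP raises the barrier, counted from the separated molecules, by 5.6 kcal/mol.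

What does a surrounding continuum do to the figure? Going from the gas phase to a conductor-like polarizable continuum model of acetonitrile at B3LYP-D3(BJ)/def2-SVP, in electronic energy, raises the barrier, counted from the separated molecules, by 1.7 kcal/mol, and going from the gas phase to the SMD (solvation model based on density) continuum model of acetonitrile at B3LYP-D3(BJ)/def2-SVP, in electronic energy, raises the barrier, counted from the separated molecules, by 1.7 kcal/mol. A second solvent, treated by the same two models, comes next. Going from the gas phase to a conductor-like polarizable continuum model of toluene at B3LYP-D3(BJ)/def2-SVP, in electronic energy, moves the barrier, counted from the separated molecules, by 0.9 kcal/mol, which counts as about the same, and going from the gas phase to the SMD (solvation model based on density) continuum model of toluene at B3LYP-D3(BJ)/def2-SVP, in electronic energy, raises the barrier, counted from the separated molecules, by 1.4 kcal/mol.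

Where does the step lead? The path ends with a reaction energy of -29.0 kcal/mol in electronic energy between the minima at the two ends of the path at ωB97M-V/def2-TZVP//B3LYP-D3(BJ)/def2-SVP in the gas phase. The geometry level gives a reaction energy of -22.8 kcal/mol in electronic energy between the minima at the two ends of the path at B3LYP-D3(BJ)/def2-SVP in the gas phase. The overall step has a reaction energy of -37.6 kcal/mol in electronic energy between the separate, relaxed molecules of the two sides at ωB97M-V/def2-TZVP//B3LYP-D3(BJ)/def2-SVP in the gas phase. The blind forecast of -18.0 kcal/mol for the reaction energy in electronic energy between the separate, relaxed molecules of the two sides at ωB97M-V/def2-TZVP//B3LYP-D3(BJ)/def2-SVP in the gas phase came out 19.6 kcal/mol too high.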